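Student: If I quote a barrier for this cycloaddition, how far does the number depend on the level I name with it?

Tutor: Let us begin with the two molecules as drawn. The diene `Cl/[CH:8]=[CH:3]/[CH:2]=[CH2:4]` is a chain of four carbons, C8, C3, C2 and C4. A chlorine sits on the end carbon C8, while the other end, C4, is a plain methylene. The alkene partner `COC(=O)[C:7](Br)=[CH2:1]` has its double bond between C1 and C7. C7 carries both a bromine and the methyl ester group, and C1 is again an unsubstituted methylene.

Now read the product, `COC(=O)[C@:7]1(Br)[C@@H:8](Cl)[CH:3]=[CH:2][CH2:4][CH2:1]1`. The bond C4-C1 forms, joining the two methylene ends, and the bond C8-C7 forms, joining the chlorine-bearing carbon to the carbon with bromine and ester. Inside the old diene, C2-C3 rises to a double bond. C4-C2 drops to a single bond, and the same goes for C3-C8, which drops to a single bond. In the old alkene, C1-C7 drops to a single bond. The product is a cyclohexene with two neighbouring stereocentres.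

At the saddle point the reacting atoms form a ring of six atoms, with the diene s-cis and the approach exo. That saddle point, and the minima on both sides of it, were optimised at B3LYP-D3(BJ)/def2-SVP in the gas phase. Every other level is a single point on those same structures.

Your question then splits into several. What does each change of level do to the barrier? How high is the barrier in each case? And what does the reaction energy come to?

A word on conventions before any energy: what follows is electronic energy at B3LYP-D3(BJ)/def2-SVP in the gas phase wherever nothing else is named, with each barrier counted from the separated molecules.

The shifts come before the barriers, starting with the level nearest in name to the geometry's own. Set against B3LYP-D3(BJ)/def2-SVP, B3LYP/6-31G(d)//B3LYP-D3(BJ)/def2-SVP raises the barrier, counted from the separated molecules, by 12.8 kcal/mol, both in electronic energy in the gas phase. Next in line, set against B3LYP-D3(BJ)/def2-SVP, M06-2X/def2-TZVP//B3LYP-D3(BJ)/def2-SVP raises the barrier, counted from the separated molecules, by 7.1 kcal/mol, both in electronic energy in the gas phase. Continuing through the list, set against B3LYP-D3(BJ)/def2-SVP, PBE0-D3(BJ)/def2-TZVP//B3LYP-D3(BJ)/def2-SVP raises the barrier, counted from the separated molecules, by 1.9 kcal/mol, both in electronic energy in the gas phase. For the remaining one, set against B3LYP-D3(BJ)/def2-SVP, ωB97M-V/def2-TZVP//B3LYP-D3(BJ)/def2-SVP raises the barrier, counted from the separated molecules, by 8.1 kcal/mol, both in electronic energy in the gas phase.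

With the shifts in hand, here are the heights themselves in the same order of levels: the barrier in electronic energy above the separated molecules in the gas phase, always with the saddle point and the minima on both sides as optimised at B3LYP-D3(BJ)/def2-SVP, comes to 7.8 kcal/mol at B3LYP-D3(BJ)/def2-SVP, 20.5 kcal/mol at B3LYP/6-31G(d), 14.8 kcal/mol at M06-2X/def2-TZVP, 9.7 kcal/mol at PBE0-D3(BJ)/def2-TZVP and 15.9 kcal/mol at ωB97M-V/def2-TZVP.

The reaction energies deserve a paragraph of their own. For the geometry's own level the calculation gives a reaction energy in electronic energy between the separate, relaxed molecules of the two sides at B3LYP-D3(BJ)/def2-SVP in the gas phase that comes to -48.3 kcal/mol. Beside it stands a reaction energy in electronic energy between the separate, relaxed molecules of the two sides at B3LYP/6-31G(d)//B3LYP-D3(BJ)/def2-SVP in the gas phase that comes to -35.9 kcal/mol. The next single point yields a reaction energy in electronic energy between the separate, relaxed molecules of the two sides at M06-2X/def2-TZVP//B3LYP-D3(BJ)/def2-SVP in the gas phase that comes to -45.6 kcal/mol. Then comes a reaction energy in electronic energy between the separate, relaxed molecules of the two sides at PBE0-D3(BJ)/def2-TZVP//B3LYP-D3(BJ)/def2-SVP in the gas phase that comes to -49.6 kcal/mol. The list closes with a reaction energy in electronic energy between the separate, relaxed molecules of the two sides at ωB97M-V/def2-TZVP//B3LYP-D3(BJ)/def2-SVP in the gas phase that comes to -48.4 kcal/mol.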